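The forecaster thought first of silicon when shown `C[C:2](=[O:3])[N:7](C)[SiH2:8]c1ccco1>>C/[C:2]([O:3][SiH2:8]c1ccco1)=[N:7]\C`. It reasoned that silicon would tolerate a bridging position between nitrogen and oxygen.

What does the drawing itself say? On the left, Si8 sits on N7, and C2 carries a methyl group and a double bond to O3. N7 also bears a methyl group, and Si8 bears two hydrogens and a furan ring. On the right, Si8 sits on O3 and C2 is double-bonded to N7. So Si8-N7 breaks and Si8-O3 forms, while C2-O3 drops to a single bond and N7-C2 rises to a double bond.

The step drawn here, read from left to right, is a 1,3-shift of a silyl group from nitrogen to oxygen.

How high should the barrier be? The forecaster argued that the furan ring would make silicon a better acceptor for a lone pair on oxygen. It reasoned that O3 would be a ready nucleophile toward silicon. The forecaster judged that stretching a fairly strong silicon-nitrogen bond would set much of the cost. It concluded with a single figure for the barrier.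

What should the transition state look like? The forecaster expected reactant and product to lie close in energy. It reasoned that the strong silicon-oxygen bond would offset what the amide gave up. It concluded that the transition state would be central.

And the two changing bonds? The forecaster expected Si8-N7 to be stretched beyond its normal length. It expected Si8-O3 to be extended beyond its final value by a similar amount, and that the two distances would be nearly equal.

Now to the calculation, beginning with the energies. Unless something else is named, an energy here is an electronic energy at ωB97X-D/def2-TZVP on geometries from B3LYP-D3(BJ)/def2-SVP in the gas phase and a barrier is counted from the reactant at its lowest located minimum. The step as a whole comes with a reaction energy that comes to 5.2 kcal/mol in electronic energy between the reactant and the product, each at its lowest located minimum at ωB97X-D/def2-TZVP//B3LYP-D3(BJ)/def2-SVP in the gas phase. At this level the product lies further above the reactant than the forecaster expected. The saddle point on the way has a single imaginary frequency of 154i cm-1. For the climb itself, the barrier in electronic energy above the reactant at its lowest located minimum in the gas phase, always with the saddle point and the minima on both sides as optimised at B3LYP-D3(BJ)/def2-SVP, comes to 14.6 kcal/mol at B3LYP-D3(BJ)/def2-SVP, 13.7 kcal/mol at B3LYP-D3(BJ)/6-31G(d), 13.6 kcal/mol at B3LYP-D3(BJ)/def2-TZVP, 11.5 kcal/mol at PBE0-D3(BJ)/def2-TZVP and 12.8 kcal/mol at ωB97X-D/def2-TZVP. The blind forecast of 26.0 kcal/mol for the barrier in electronic energy above the reactant at its lowest located minimum at ωB97X-D/def2-TZVP//B3LYP-D3(BJ)/def2-SVP in the gas phase proved 13.2 kcal/mol too high.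

What happens to the barrier once a continuum surrounds the molecule? At B3LYP-D3(BJ)/def2-SVP, in electronic energy, the SMD (solvation model based on density) continuum model of acetonitrile in place of the gas phase lowers the barrier, counted from the reactant at its lowest located minimum, by 1.9 kcal/mol. Turning to toluene, at B3LYP-D3(BJ)/def2-SVP, in electronic energy, the SMD (solvation model based on density) continuum model of toluene in place of the gas phase moves the barrier, counted from the reactant at its lowest located minimum, by 0.8 kcal/mol: the two values count as about the same.

Next, the geometry around silicon. On the nitrogen side, the optimised structures have Si8-N7 measuring 1.80 Å at the reactant end of the path and Si8-N7 measuring 1.98 Å at the transition state. The forecast of 2.05 Å for Si8-N7 proved 0.07 Å too long, which counts as a hit.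

The oxygen side comes next, with Si8-O3 measuring 1.72 Å at the product end of the path and Si8-O3 measuring 1.97 Å at the transition state. The forecast of 1.95 Å for Si8-O3 proved 0.02 Å too short, which counts as a hit.

How far have the bonds come at the saddle point? By bond order is meant the Wiberg bond order in the IAO basis, by charge the IAO charge, at B3LYP-D3(BJ)/def2-SVP. Around silicon the calculation has a bond order of 0.42 for Si8-O3 at the transition state and a bond order of 0.51 for Si8-N7. Around C2 stand a bond order of 1.50 for N7-C2 and a bond order of 1.33 for C2-O3.

Charges fill in the scene at the three atoms of the shift. Si8 carries 0.89 e on Si8 at the reactant end of the path and 0.92 e on Si8 at the transition state. N7 carries -0.44 e on N7 at the reactant end of the path and -0.37 e on N7 at the transition state. O3 carries -0.48 e on O3 at the reactant end of the path and -0.52 e on O3 at the transition state.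

What remains is the position of the saddle point along the path. Si8-O3 makes up 63% of the stretching of the two forming and breaking bonds in the imaginary mode, and Si8-N7 makes up 37% of the stretching of the two forming and breaking bonds in the imaginary mode. Si8-O3 stands at 54% of its change in bond order at the transition state, and Si8-N7 stands at 39% of its change in bond order. The two forming and breaking bonds have made 47% of their change in bond order on average. The blind forecast that the transition state would be central holds: this is a central transition state.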